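The question: for the step below, how far does the barrier differ from level to level when all the geometries come from a single optimisation?

As drawn, the step is `C1CC[CH:6]=[N+:5]([O-:4])C1.C[C:2]#[C:8]c1ccoc1>>C[C:2]1=[C:8](c2ccoc2)[O:4][N:5]2CCCC[C@@H:6]21`. On the left, a six-membered ring holds N5 and C6, joined by a double bond. N5 carries the formal positive charge and bears O4, which carries the formal negative charge; the remaining ring neighbour of N5 is a methylene group. C6 bears one hydrogen and a ring methylene group. The partner is an alkyne: its triple bond C2-C8 has a methyl group on C2 and a furan ring on C8. On the right, C6-C2 and O4-C8 are new bonds, so two bonds form, and a five-membered ring of C2, C8, O4, N5 and C6 shares C6-N5 with the six-membered ring. C6-N5 drops to a single bond. C2-C8 is drawn as a double bond in the product, with the methyl group and the furan ring on the same atoms as before.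

The step drawn here, read from left to right, is a 1,3-dipolar cycloaddition of a nitrone to an alkyne.

At the saddle point of this step, the reacting atoms form a ring of five atoms. The saddle point and the minima on both sides were optimised at B3LYP-D3(BJ)/def2-SVP, and each further level is a single point on those geometries. What does each further level do to the barrier of this one saddle point, and in which direction? What height does the barrier then have at each level, and what reaction energy belongs to each?

Here the level is B3LYP-D3(BJ)/def2-SVP in the gas phase, energies are told in electronic energy and a barrier is measured from the separated molecules, save where something else is named.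

The opening case keeps the basis set of the optimisation: in the calculation, in electronic energy in the gas phase, the change from B3LYP-D3(BJ)/def2-SVP to B3LYP/def2-SVP//B3LYP-D3(BJ)/def2-SVP raises the barrier, counted from the separated molecules, by 9.1 kcal/mol. A change of basis set alone comes next: in electronic energy in the gas phase, the change from B3LYP-D3(BJ)/def2-SVP to B3LYP-D3(BJ)/def2-TZVP//B3LYP-D3(BJ)/def2-SVP raises the barrier, counted from the separated molecules, by 5.4 kcal/mol. Another functional on that same basis set is the following case: in electronic energy in the gas phase, the change from B3LYP-D3(BJ)/def2-SVP to M06-2X/def2-TZVP//B3LYP-D3(BJ)/def2-SVP raises the barrier, counted from the separated molecules, by 6.9 kcal/mol. The last case changes the functional once again on that basis set: in electronic energy in the gas phase, the change from B3LYP-D3(BJ)/def2-SVP to PBE0-D3(BJ)/def2-TZVP//B3LYP-D3(BJ)/def2-SVP raises the barrier, counted from the separated molecules, by 3.5 kcal/mol.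

As for the barriers themselves, on the geometries optimised at B3LYP-D3(BJ)/def2-SVP, the saddle point's and those of the minima on both sides, the barrier in electronic energy above the separated molecules in the gas phase comes to 9.3 kcal/mol at B3LYP-D3(BJ)/def2-SVP, 18.4 kcal/mol at B3LYP/def2-SVP, 14.7 kcal/mol at B3LYP-D3(BJ)/def2-TZVP, 16.2 kcal/mol at M06-2X/def2-TZVP and 12.8 kcal/mol at PBE0-D3(BJ)/def2-TZVP.

Now the reaction energies, taken between the two sides of the step. The optimisation's own level returns a -45.7 kcal/mol reaction energy in electronic energy between the separate, relaxed molecules of the two sides at B3LYP-D3(BJ)/def2-SVP in the gas phase. The level that keeps its basis set returns a -37.0 kcal/mol reaction energy in electronic energy between the separate, relaxed molecules of the two sides at B3LYP/def2-SVP//B3LYP-D3(BJ)/def2-SVP in the gas phase. The change of basis set alone brings a -37.4 kcal/mol reaction energy in electronic energy between the separate, relaxed molecules of the two sides at B3LYP-D3(BJ)/def2-TZVP//B3LYP-D3(BJ)/def2-SVP in the gas phase. The remaining two cases are a -42.7 kcal/mol reaction energy in electronic energy between the separate, relaxed molecules of the two sides at M06-2X/def2-TZVP//B3LYP-D3(BJ)/def2-SVP in the gas phase and a -46.0 kcal/mol reaction energy in electronic energy between the separate, relaxed molecules of the two sides at PBE0-D3(BJ)/def2-TZVP//B3LYP-D3(BJ)/def2-SVP in the gas phase.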